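In `c1coc(/[CH:8]=[CH:6]/[CH2:2][N:5]=[N+:3]=[N-:1])c1>>c1coc([C@@H:8]([N:1]=[N+:3]=[N-:5])[CH:6]=[CH2:2])c1`, the bond to make is N1-C8 and the bond to break is N5-C2. The step drawn here, read from left to right, is a [3,3]-sigmatropic shift of an allylic azide (Winstein rearrangement).

What is the reactant? A furan ring, five-membered with one oxygen, bears C8. C8 is double-bonded to C6, and that double bond is drawn trans. C6 is joined to the methylene carbon C2, and C2 holds the azide chain through N5. Read along that chain and you meet N3, the central nitrogen with the formal positive charge, and then N1, the free end with the formal negative charge.

What does the product look like? C8 now carries the furan ring, one hydrogen, C6 and N1, and it is drawn as a stereocentre with one defined configuration. C2 is a terminal methylene. You read the azide chain the other way round here: N1 is the nitrogen attached to carbon, and N5 is the free end with the formal negative charge. And the carbon chain? C6-C8 drops to a single bond, and C2-C6 rises to a double bond.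

The level is B3LYP-D3(BJ)/def2-SVP throughout, and the kind of energy is electronic; a solvent model enters by single points alone, on the geometries optimised in the gas phase; as its zero a barrier has the reactant at its lowest located minimum. This step's barrier stands at 25.2 kcal/mol in the gas phase and at 23.8 kcal/mol in a conductor-like polarizable continuum model of toluene, a shift of -1.4 kcal/mol with the change of medium. Taking the 140 counted steps of the class together, the median shift of the barrier is -0.9 kcal/mol; eight of ten lie between -1.4 kcal/mol and -0.4 kcal/mol; this step belongs to those counted and lies at the lower edge of that span. Turning to a further step of this class, the barrier in the gas phase less 0.9 kcal/mol serves as the estimate of the one in the conductor-like model of toluene, the margin being 0.5 kcal/mol, the span's greatest distance from the median; the margin tells how well the one medium's barrier can stand in for the other's, nothing on the continuum model's accuracy; more than half of the median shift is margin here (0.5 kcal/mol of 0.9 kcal/mol): the direction carries to a further step, the size much less so. On the present step 25.2 kcal/mol less 0.9 kcal/mol comes out at 24.3 kcal/mol; the barrier computed in the conductor-like model of toluene is 23.8 kcal/mol; the two lie 0.5 kcal/mol apart, inside the margin; had nothing been taken off, 1.4 kcal/mol would lie between the two.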